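`COC[C:8]([O:9][CH2:6][CH:1]=[CH2:5])=[S:2]`

The bond to be made is S2-C5 and the bond to be broken is O9-C6, in the reaction `COC[C:8]([O:9][CH2:6][CH:1]=[CH2:5])=[S:2]>>COC[C:8](=[O:9])[S:2][CH2:5][CH:1]=[CH2:6]`. The step drawn here, read from left to right, is a [3,3] rearrangement of an O-allylic thiono compound to the S-allylic thiolo compound, drawn as one step. The reactant `[CH2:5]=[CH:1][CH2:6][O:9][C:8](=[S:2])COC` holds C8 double-bonded to S2 and single-bonded to O9. O9 carries an allyl group through its methylene carbon C6, with C1 as the middle carbon and C5 as the terminal methylene. The third substituent on C8 is a methoxymethyl group. In the product `[CH2:6]=[CH:1][CH2:5][S:2][C:8](=[O:9])COC`, C8-O9 rises to a double bond and S2-C8 drops to a single bond, while C6-C1 rises to a double bond and C1-C5 drops to a single bond. The allyl group of the product stands on S2 through C5, with C6 as its terminal methylene. At the saddle point the reacting atoms form a ring of six atoms, a chair. Every structure stays as optimised in the gas phase; a solvent model changes the energy alone; as its zero a barrier has the reactant at its lowest located minimum; the barriers told here are electronic energies, all at B3LYP-D3(BJ)/def2-SVP. From the gas phase to a conductor-like polarizable continuum model of acetonitrile this step's barrier goes from 28.8 kcal/mol to 27.1 kcal/mol: the change of medium shifts the barrier by -1.7 kcal/mol. In the class as counted, 367 steps, the same change of medium shifts the barrier by -1.6 kcal/mol in the median, and by -2.5 kcal/mol to -0.5 kcal/mol in eight of ten; this step, itself counted, lies within that span. Should a further step of the class come up, the barrier in the gas phase less 1.6 kcal/mol serves as the estimate of the one in the conductor-like model of acetonitrile; the margin on that is 1.1 kcal/mol (so far does the span reach from its median); the margin takes up the spread of the shift: how near a continuum model comes to a real solvent is another matter; the margin of this class is larger than half of its median shift (1.1 kcal/mol against 1.6 kcal/mol): in eight of ten counted steps the barrier shifts the same way, by -2.5 kcal/mol at one end and -0.5 kcal/mol at the other. Taking this step as the case, 28.8 kcal/mol less 1.6 kcal/mol is 27.2 kcal/mol; in the conductor-like model of acetonitrile the calculation finds 27.1 kcal/mol, and that leaves 0.1 kcal/mol, inside the margin; without the 1.6 kcal/mol of the rule the gap is 1.7 kcal/mol.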